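I start at the reactant end of the path and write the step down: `N#CC[N:6]=[N+:1]=[N-:7].FC(F)(F)c1ccc(C[C:4]#[CH:9])cc1>>N#CC[n:6]1[n:1][n:7][cH:9][c:4]1Cc1ccc(C(F)(F)F)cc1`. As drawn, from left to right, this step is a 1,3-dipolar cycloaddition of an azide to an alkyne.

I read the azide atom by atom. N6 carries the methylene group with the cyano group on it. N1 is the central nitrogen and bears the formal plus charge. N7 is the terminal nitrogen and bears the formal minus charge. N6-N1 and N1-N7 are drawn double. The azide as drawn is neutral overall.

Now the alkyne. C9 is the terminal carbon and carries a hydrogen. C4 is the inner carbon and carries a methylene link to a benzene ring. That ring has the trifluoromethyl group opposite the link. C4-C9 is drawn triple. The alkyne carries no formal charge.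

Now I compare the two sides. Two bonds form: N6-C4 and N7-C9. No bond breaks as drawn. The drawn product holds a new ring of five atoms. Going round it I meet N6, N1, N7, C9 and C4. The methylene with the cyano group stays on N6, and the link to the benzene ring stays on C4. The product as drawn carries no formal charge either. I keep my eye on two atom pairs from here on: N6 with C4 and N7 with C9.

Now I need my terms. What follows is electronic energy at B3LYP-D3(BJ)/def2-SVP in the gas phase, with each barrier counted from the complex of the two partners, wherever nothing else is named. The bond orders are of Wiberg's kind, in the IAO basis.

Where does the transition state lie? The transition state is reached at 30% of the stretch of the path in which the bonds change. I look at N6-C4 and N7-C9 at that spot. 30% into the stretch of the path in which the bonds change, the electronic energy at B3LYP-D3(BJ)/def2-SVP in the gas phase stands at 19.7 kcal/mol above the complex of the two partners; N6-C4 is 2.26 Å long (bond order 0.23), N7-C9 is 2.10 Å long (0.34).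

How high is that spot? The calculation gives a 19.7 kcal/mol barrier above the complex of the two partners, in electronic energy at B3LYP-D3(BJ)/def2-SVP in the gas phase. Beside it the calculation has a 24.0 kcal/mol barrier above the complex of the two partners, in electronic energy at ωB97M-V/def2-TZVP//B3LYP-D3(BJ)/def2-SVP in the gas phase.

Is this transition state early or late? At the transition state the two forming bonds stand, on average, at 22% of their change in bond order; under 40% counts as early and over 60% as late, so it is early; the per cent of the stretch measures something else, the place on the way. The path runs in one stage.

I walk on along the path and turn to N6-C4 and N7-C9 again. 76% into the stretch of the path in which the bonds change, the electronic energy at B3LYP-D3(BJ)/def2-SVP in the gas phase stands at 21.8 kcal/mol below the complex of the two partners; N6-C4 is 1.79 Å long (bond order 0.85), N7-C9 is 1.51 Å long (1.09). From the point at 76% of that stretch the energy has 45.7 kcal/mol yet to fall to the minimum at the product end of the path. The step as computed has a reaction energy that comes to -67.5 kcal/mol between the minima at the two ends of the path, in electronic energy at B3LYP-D3(BJ)/def2-SVP in the gas phase.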